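`O=c1o[cH:8][cH:5][cH:3][cH:7]1.C1CC1[CH:4]=[CH2:9]>>O=C1O[C@@H:8]2[CH:5]=[CH:3][C@H:7]1[C@@H:4](C1CC1)[CH2:9]2` `O=c1o[cH:8][cH:5][cH:3][cH:7]1.O=[N+]([O-])[CH:4]=[CH2:9]>>O=C1O[C@H:8]2[CH:5]=[CH:3][C@@H:7]1[C@H:4]([N+](=O)[O-])[CH2:9]2`

The two reactions shown share their class: either one, taken from left to right as drawn, is a Diels-Alder reaction of a 2-pyrone with an alkene.

The two drawings differ at one place: the cyclopropyl member has a cyclopropyl group on C4, and the nitro member has a nitro group on C4, bound through its nitrogen. The left-hand side of each reaction holds two separate molecules: the pyrone, whose ring carbons run C8, C5, C3, C7, and an alkene with a double bond between C4 and C9. C7 is the ring carbon next to the carbonyl carbon, and C8 is the ring carbon next to the ring oxygen. The right-hand side of each reaction holds one bridged bicyclic molecule. It has two bonds that the left-hand side lacks: C7-C4 forms and C8-C9 forms. No bond between two atoms is lost outright. C7-C3, C5-C8 and C4-C9 each drops to a single bond, and C3-C5 rises to a double bond. On the left-hand side the group sits on C4, an alkene carbon. On the right-hand side it sits on C4 as well, an atom of the new bond C7-C4, and the other new bond, C8-C9, starts one atom away at C9.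

One definition serves both members: right-hand side less left-hand side, taken between the separate, relaxed molecules of the two sides; the four numbers rest on the structures optimised at B3LYP-D3(BJ)/def2-SVP; two reaction energies within 1.0 kcal/mol of each other are too close to call; otherwise the more negative one is named as the lower; the reaction energies compared are electronic ones, for the gas phase.

At B3LYP/def2-SVP the cyclopropyl member shows a reaction energy of -16.8 kcal/mol, the nitro member one of -19.5 kcal/mol; the difference comes to 2.7 kcal/mol, and the lower value belongs to the nitro member.

The cyclopropyl member has a reaction energy of -25.6 kcal/mol at B3LYP-D3(BJ)/def2-SVP, the nitro member one of -27.8 kcal/mol; the nitro member's reaction energy is the lower of the two, by 2.2 kcal/mol.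

The difference, the nitro member's reaction energy less the cyclopropyl member's, is itself a reaction energy: that of a formal exchange, the nitro member's reaction run forwards and the cyclopropyl member's run backwards.

Between B3LYP/def2-SVP and B3LYP-D3(BJ)/def2-SVP the shifts in reaction energy are -8.8 kcal/mol for the cyclopropyl member, -8.3 kcal/mol for the nitro member: the difference goes from -2.7 kcal/mol to -2.2 kcal/mol, a change of 0.5 kcal/mol.

For this class the count runs over 178 pairs, which draw on 125 reactions: one reaction energy shifts by 9.7 kcal/mol and a pair's difference by 0.7 kcal/mol (median sizes); in eight pairs out of ten the difference changes by 1.2 kcal/mol at most; a lower member is named at B3LYP/def2-SVP in 131 pairs; at B3LYP-D3(BJ)/def2-SVP that member stays lower in 112, gives way in none, and the call is too close in 19; this pair was itself counted.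

Looking ahead to the next pair of this class, the difference at B3LYP/def2-SVP is kept as the estimate at B3LYP-D3(BJ)/def2-SVP, with 1.2 kcal/mol either way covering eight cases out of ten; of the 131 ranked pairs the ranking survives in 112; the 0.7 kcal/mol of a difference compares with 9.7 kcal/mol for a reaction energy on its own: at least double; the accuracy of either level is not what these counts test.

In this pair the difference changes by 0.5 kcal/mol, within the rule's 1.2 kcal/mol; and the nitro member keeps the lower reaction energy from B3LYP/def2-SVP to B3LYP-D3(BJ)/def2-SVP.

How often such an estimate holds was counted on some computed cases of the class; for further cases it may hold less often.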